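Let us start with what is on the board. The reactant is `C[O:7][CH2:8][O:6]/[C:1](=[CH:9]/C)[NH2:5]`. C1 is one end of a carbon-carbon double bond, and it carries two heteroatoms: the amino nitrogen N5 and the oxygen O6. The other end of that double bond, C9, carries a methyl group and a hydrogen. O6 is bonded to the methylene carbon C8. C8 is bonded to a second oxygen, O7, and O7 bears a methyl group of its own. So C8 sits between two oxygens.

Now the products: `[O:6]=[CH2:8]` and `C[O:7][CH:9](C)[C-:1]=[NH2+:5]`. Formaldehyde is made of O6 and C8. The methoxy oxygen O7 now sits on C9, and C1 is left with only two neighbours, C9 and N5, drawn with a negative formal charge on C1 and a positive one on N5.

We can read the bookkeeping straight off these drawings. C9-O7 forms. C1-O6 breaks, and C8-O7 breaks as well. Around them, C1-C9 drops to a single bond, C1-N5 rises to a double bond, and C8-O6 rises to a double bond. The atoms C1, O6, C8, O7 and C9 make up the ring of five atoms in the transition state.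

That leaves us with questions which the drawings alone leave open. How high does the energy stand at the points we look at along the path? Where on the path does the transition state lie? How long are the three changing sigma bonds at those points, and what are their bond orders?

Two conventions go on the corner of the board. For the energies, what follows is electronic energy at B3LYP-D3(BJ)/def2-SVP in the gas phase wherever nothing else is named, with each barrier counted from the minimum at the reactant end of the path. For the electronic descriptors, charges are IAO charges and bond orders are Wiberg bond orders in the IAO basis.

We walk in from the reactant end and stop near the start of the stretch, looking at the distance from O7 across to C9 and at the two carbon-oxygen bonds that will be given up. In the calculation, 3% into the stretch of the path in which the bonds change, the electronic energy at B3LYP-D3(BJ)/def2-SVP in the gas phase stands at 36.1 kcal/mol above the minimum at the reactant end of the path; C9-O7 is 2.30 Å long (bond order 0.04), C1-O6 is 1.49 Å long (0.87), C8-O7 is 1.43 Å long (0.95).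

Next we look at the middle of the stretch, with our eyes on the same three contacts around the ring: the oxygen O7 between its old partner C8 and its new partner C9, and O6 in its bond to C1. In the calculation, 50% into that stretch the energy stands at 76.4 kcal/mol; C9-O7 is 1.83 Å long (bond order 0.48), C1-O6 is 2.01 Å long (0.32), C8-O7 is 1.86 Å long (0.44).

Where is the saddle point relative to this stop? The calculation finds that the transition state lies at 48% of the stretch of the path in which the bonds change, and judged by how far the bond changes have come, the transition state is central. As for the overall shape, the path has a single stage.

What remains is the height of the whole climb. Along the path itself the calculation gives a 76.5 kcal/mol barrier in electronic energy above the minimum at the reactant end of the path at B3LYP-D3(BJ)/def2-SVP in the gas phase. On the same geometries, the second treatment of the energy gives an 80.1 kcal/mol barrier in electronic energy above the minimum at the reactant end of the path at ωB97M-V/def2-TZVP//B3LYP-D3(BJ)/def2-SVP in the gas phase.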